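The one drawn bond that has to break in `FC(F)(F)c1ccc([C@@H:9]2[CH:1]=[CH:2][S:4]2)cc1>>FC(F)(F)c1ccc(/[CH:9]=[CH:1]/[CH:2]=[S:4])cc1` is S4-C9, and no new bond forms between atoms that were apart. In the same step, S4-C2 rises to a double bond, C1-C9 rises to a double bond, and C2-C1 drops to a single bond. The aromatic ring with its trifluoromethyl group stays on C9, and the sulfur ends up as the terminal atom of an open chain. As drawn, from left to right, this step is a four-electron ring opening of a 2H-thiete.

How high does the saddle point between these two structures stand? Unless something else is named, barriers are counted from the reactant at its lowest located minimum and given in electronic energy, in the gas phase, at ωB97M-V/def2-TZVP//B3LYP-D3(BJ)/def2-SVP. Between the closed ring and the open chain, the calculation places a 23.3 kcal/mol barrier at ωB97M-V/def2-TZVP//B3LYP-D3(BJ)/def2-SVP in the gas phase, in electronic energy, above the reactant at its lowest located minimum.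

Does that number change with the kind of energy? The way leads from the bare electronic energy through the vibrational terms to the free energies. Zero-point energy is the next stop, with a 22.5 kcal/mol barrier at ωB97M-V/def2-TZVP//B3LYP-D3(BJ)/def2-SVP in the gas phase, in electronic energy with zero-point energy, above the reactant at its lowest located minimum. Enthalpy brings a 22.3 kcal/mol barrier at ωB97M-V/def2-TZVP//B3LYP-D3(BJ)/def2-SVP in the gas phase, in enthalpy, above the reactant at its lowest located minimum. The free energy then comes out as a 22.4 kcal/mol barrier at ωB97M-V/def2-TZVP//B3LYP-D3(BJ)/def2-SVP in the gas phase, in free energy (harmonic, 1 atm), above the reactant at its lowest located minimum. The same comparison can be made with the method used for the geometry. At B3LYP-D3(BJ)/def2-SVP in the gas phase, free energy (harmonic, 1 atm) in place of electronic energy moves the barrier, counted from the reactant at its lowest located minimum, by 0.9 kcal/mol: the two values count as about the same.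

What do the low modes and the standard state contribute? Treating the low modes separately gives a 22.4 kcal/mol barrier at ωB97M-V/def2-TZVP//B3LYP-D3(BJ)/def2-SVP in the gas phase, in free energy (low modes after Grimme, 1 atm), above the reactant at its lowest located minimum. For a dissolved species, the standard state of a free energy is the fixed reference concentration at which that free energy is counted. On that reference, the harmonic treatment gives a 22.4 kcal/mol barrier at ωB97M-V/def2-TZVP//B3LYP-D3(BJ)/def2-SVP in the gas phase, in free energy (harmonic, 1 M), above the reactant at its lowest located minimum. The treatment of the low modes on the same reference gives a 22.4 kcal/mol barrier at ωB97M-V/def2-TZVP//B3LYP-D3(BJ)/def2-SVP in the gas phase, in free energy (low modes after Grimme, 1 M), above the reactant at its lowest located minimum.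

From where is the climb counted? One molecule reacts here, so there are no partners to separate. The reactant end of the path has a minimum of its own, and this serves as a second zero. From that zero, the optimised path has a 23.3 kcal/mol barrier at ωB97M-V/def2-TZVP//B3LYP-D3(BJ)/def2-SVP in the gas phase, in electronic energy, above the minimum at the reactant end of the path.

Where does the step lead?

The step shows a reaction energy of -4.2 kcal/mol at ωB97M-V/def2-TZVP//B3LYP-D3(BJ)/def2-SVP in the gas phase, in electronic energy, between the minima at the two ends of the path.

The calculation gives a reaction energy of -12.2 kcal/mol at B3LYP-D3(BJ)/def2-SVP in the gas phase, in electronic energy, between the minima at the two ends of the path.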